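How far does the barrier of this step differ from one level of theory to the next?

Let us take the structures first, then the numbers. Here is the step as drawn: `CCC[c:4]1cc[c:3]([O:5][CH2:11][CH:1]=[CH2:10])[cH:2][cH:6]1>>CCC[C:4]1=[CH:6][C@H:2]([CH2:10][CH:1]=[CH2:11])[C:3](=[O:5])C=C1`. On the left, O5 carries an allyl group through its methylene end, C11, and the other end of that group, C10, is joined to C1 by a double bond. O5 sits on C3 of a benzene ring. C2, next to C3, carries a hydrogen, and a propyl group sits on C4, across the ring from C3. On the right, C2 keeps its hydrogen and bears the allyl group through C10, and O5 is a carbonyl oxygen on C3.

Two bonds are drawn as changing outright: C2-C10 forms and O5-C11 breaks. C3-O5 and C11-C1 each rise to a double bond, and C1-C10 drops to a single bond. In the ring, C2-C3 and C2-C6 each drop to a single bond, and C6-C4 rises to a double bond.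

As drawn, from left to right, this step is a Claisen-type [3,3]-sigmatropic rearrangement of an allyl vinyl or allyl aryl ether, sulfide or amine.

The saddle point of this step and the minima on both sides were optimised at B3LYP-D3(BJ)/def2-SVP in gas phase. At that saddle point, six of the labelled atoms form a ring with a boat shape. Two other levels, B3LYP-D3(BJ)/6-31G(d) and M06-2X/def2-TZVP, are single points on those geometries. What does each of them do to the barrier, and how high is the barrier at each?

For the energies that come now, here the level is B3LYP-D3(BJ)/def2-SVP in the gas phase, energies are told in electronic energy and a barrier is measured from the reactant at its lowest located minimum, save where something else is named.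

Take the level that changes the basis set alone. Set against B3LYP-D3(BJ)/def2-SVP, B3LYP-D3(BJ)/6-31G(d)//B3LYP-D3(BJ)/def2-SVP lowers the barrier, counted from the reactant at its lowest located minimum, by 1.6 kcal/mol; both barriers are in electronic energy in the gas phase. Now take the level that changes both functional and basis set. Set against B3LYP-D3(BJ)/def2-SVP, M06-2X/def2-TZVP//B3LYP-D3(BJ)/def2-SVP raises the barrier, counted from the reactant at its lowest located minimum, by 8.8 kcal/mol; both barriers are in electronic energy in the gas phase.

How high, then, is the barrier itself? In the calculation, the barrier in electronic energy above the reactant at its lowest located minimum in the gas phase, always with the saddle point and the minima on both sides as optimised at B3LYP-D3(BJ)/def2-SVP, comes to 37.8 kcal/mol at B3LYP-D3(BJ)/def2-SVP, 36.2 kcal/mol at B3LYP-D3(BJ)/6-31G(d) and 46.6 kcal/mol at M06-2X/def2-TZVP.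

And what energy lies between the two ends of the step? Taking the levels in the same order, first stands a reaction energy of 9.1 kcal/mol at B3LYP-D3(BJ)/def2-SVP in the gas phase, in electronic energy, between the reactant and the product, each at its lowest located minimum. Next comes a reaction energy of 8.0 kcal/mol at B3LYP-D3(BJ)/6-31G(d)//B3LYP-D3(BJ)/def2-SVP in the gas phase, in electronic energy, between the reactant and the product, each at its lowest located minimum. Then comes a reaction energy of 11.2 kcal/mol at M06-2X/def2-TZVP//B3LYP-D3(BJ)/def2-SVP in the gas phase, in electronic energy, between the reactant and the product, each at its lowest located minimum.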